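Look at the atoms in `[CH2:2]=[S+:7][O-:6].c1cncc([C:4]#[CH:8])c1>>c1cncc([C:4]2=[CH:8][CH2:2][S:7][O:6]2)c1`. The alkyne carbon C4 carries the pyridine ring, and its partner C8 carries a lone hydrogen. In the other molecule the methylene end C2 is double-bonded to S7, which bears a positive charge and holds O6 with a negative charge.

Which bonds have to change? C2-C8 forms, O6-C4 forms, and C2-S7 drops to a single bond. The product `[CH:8]1=[C:4](c2cccnc2)[O:6][S:7][CH2:2]1` is a five-membered ring of C2, S7, O6, C4 and C8, with a double bond between C4 and C8.

The step drawn here, read from left to right, is a 1,3-dipolar cycloaddition of a sulfine (a thiocarbonyl oxide) to an alkyne.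

What should the step cost, and what should it release? The forecaster reasoned that the alkyne must distort its pi system more than an alkene would. It judged the sulfine a fairly stabilized dipole. Both points should keep the barrier from being very low. The forecaster reasoned that two pi bonds would be traded for two sigma bonds, and that the charge separation of the sulfine would be discharged. It expected energy to be released, with the weak sulfur-oxygen single bond in the ring tempering the gain.

How high is the climb? Throughout, barriers are counted from the separated molecules; unless something else is named they are given in electronic energy, in the gas phase, at ωB97M-V/def2-TZVP//B3LYP-D3(BJ)/def2-SVP. The calculation gives a 20.8 kcal/mol barrier in electronic energy above the separated molecules at ωB97M-V/def2-TZVP//B3LYP-D3(BJ)/def2-SVP in the gas phase. The blind forecast of 16.0 kcal/mol for the barrier in electronic energy above the separated molecules at ωB97M-V/def2-TZVP//B3LYP-D3(BJ)/def2-SVP in the gas phase lies 4.8 kcal/mol under the calculated value.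

What becomes of that height once vibration is counted? Zero-point energy is the vibrational energy that a molecule keeps even in its lowest state. With that term the step has a 21.6 kcal/mol barrier in electronic energy with zero-point energy above the separated molecules at ωB97M-V/def2-TZVP//B3LYP-D3(BJ)/def2-SVP in the gas phase. Enthalpy brings a 21.3 kcal/mol barrier in enthalpy above the separated molecules at ωB97M-V/def2-TZVP//B3LYP-D3(BJ)/def2-SVP in the gas phase.

And in free energy? The harmonic treatment yields a 32.8 kcal/mol barrier in free energy (harmonic, 1 atm) above the separated molecules at ωB97M-V/def2-TZVP//B3LYP-D3(BJ)/def2-SVP in the gas phase. Low modes after Grimme yield a 33.9 kcal/mol barrier in free energy (low modes after Grimme, 1 atm) above the separated molecules at ωB97M-V/def2-TZVP//B3LYP-D3(BJ)/def2-SVP in the gas phase.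

What does the molar standard state do? The harmonic treatment then gives a 30.9 kcal/mol barrier in free energy (harmonic, 1 M) above the separated molecules at ωB97M-V/def2-TZVP//B3LYP-D3(BJ)/def2-SVP in the gas phase. The Grimme treatment then gives a 32.0 kcal/mol barrier in free energy (low modes after Grimme, 1 M) above the separated molecules at ωB97M-V/def2-TZVP//B3LYP-D3(BJ)/def2-SVP in the gas phase.

Where does the step lead? The calculation reports a reaction energy of -53.1 kcal/mol in electronic energy between the separate, relaxed molecules of the two sides at ωB97M-V/def2-TZVP//B3LYP-D3(BJ)/def2-SVP in the gas phase. The blind forecast of -45.0 kcal/mol for the reaction energy in electronic energy between the separate, relaxed molecules of the two sides at ωB97M-V/def2-TZVP//B3LYP-D3(BJ)/def2-SVP in the gas phase lies 8.1 kcal/mol over the calculated value. The path has a reaction energy of -49.4 kcal/mol in electronic energy between the minima at the two ends of the path at ωB97M-V/def2-TZVP//B3LYP-D3(BJ)/def2-SVP in the gas phase. It also has a reaction energy of -59.6 kcal/mol in electronic energy between the minima at the two ends of the path at B3LYP-D3(BJ)/def2-SVP in the gas phase.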